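Student: When someone quotes the barrier of this step, which number do they mean?

Tutor: Let us read the drawing before we touch any number. Here is the step as drawn: `O=C[C:3]([CH:2]=[CH2:8])=[CH2:4].C1CC1[CH:9]=[S:7]>>O=C[C:3]1=[CH:2][CH2:8][C@H:9](C2CC2)[S:7][CH2:4]1`. On the left stands a diene whose inner carbon C3 carries an aldehyde group. C3 also holds the methylene end C4, and its neighbour C2 holds the methylene end C8. The partner has a carbon-sulfur double bond, C9-S7, and C9 carries a cyclopropyl group and one hydrogen. As drawn, from left to right, this step is a hetero-Diels-Alder reaction of a diene with a thiocarbonyl compound. The structures tell us what must change. C8-C9 forms and C4-S7 forms, so a ring of six atoms closes. C9-S7, C3-C4 and C8-C2 each drop to a single bond, and C2-C3 rises to a double bond.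

What stays open? How high does the saddle point lie, and above what? How does that height depend on the method that supplies the energy? Where does the path end?

Your question needs a convention before any number can be quoted. Energies are given in electronic energy at ωB97M-V/def2-TZVP//B3LYP-D3(BJ)/def2-SVP in the gas phase and a barrier is counted from the separated molecules, unless something else is named. Counted that way, the step has a 9.5 kcal/mol barrier above the separated molecules, in electronic energy at ωB97M-V/def2-TZVP//B3LYP-D3(BJ)/def2-SVP in the gas phase. That is one correct answer, and other correct answers belong to the same saddle point.

The two molecules can also form a complex, and this minimum at the reactant end of the path is a starting point of its own. From there, the step has a 12.5 kcal/mol barrier above the complex of the two partners, in electronic energy at ωB97M-V/def2-TZVP//B3LYP-D3(BJ)/def2-SVP in the gas phase. The two starting points can also be compared at the level used for the geometries. Counted from the complex of the two partners the barrier in electronic energy at B3LYP-D3(BJ)/def2-SVP in the gas phase is 4.5 kcal/mol higher than counted from the separated molecules. One caution: in a basis of this size each partner borrows the other's basis functions once the two are close, which lowers the complex and the transition state by a few kcal/mol against the separated molecules (basis-set superposition).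

Now keep the geometries and change only the method that supplies the energy. Side by side, the barrier in electronic energy above the separated molecules in the gas phase, always with the saddle point and the minima on both sides as optimised at B3LYP-D3(BJ)/def2-SVP, comes to 3.6 kcal/mol at B3LYP-D3(BJ)/def2-SVP, 7.6 kcal/mol at M06-2X/6-311+G(d,p), 2.7 kcal/mol at PBE0-D3(BJ)/def2-TZVP and 9.5 kcal/mol at ωB97M-V/def2-TZVP. Set against the method of the geometries, in electronic energy in the gas phase, the change from B3LYP-D3(BJ)/def2-SVP to M06-2X/6-311+G(d,p)//B3LYP-D3(BJ)/def2-SVP raises the barrier, counted from the separated molecules, by 4.0 kcal/mol. The next comparison is of the same kind: in electronic energy in the gas phase, the change from B3LYP-D3(BJ)/def2-SVP to PBE0-D3(BJ)/def2-TZVP//B3LYP-D3(BJ)/def2-SVP moves the barrier, counted from the separated molecules, by 0.9 kcal/mol: the two values count as about the same.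

Last comes the surrounding medium, in four continuum treatments of two solvents. For the first solvent, at B3LYP-D3(BJ)/def2-SVP, in electronic energy, a conductor-like polarizable continuum model of acetonitrile in place of the gas phase moves the barrier, counted from the separated molecules, by 0.7 kcal/mol: the two values count as about the same; likewise, at B3LYP-D3(BJ)/def2-SVP, in electronic energy, the SMD (solvation model based on density) continuum model of acetonitrile in place of the gas phase moves the barrier, counted from the separated molecules, by 0.6 kcal/mol: the two values count as about the same. For the second solvent, at B3LYP-D3(BJ)/def2-SVP, in electronic energy, a conductor-like polarizable continuum model of toluene in place of the gas phase moves the barrier, counted from the separated molecules, by 0.3 kcal/mol: the two values count as about the same; likewise, at B3LYP-D3(BJ)/def2-SVP, in electronic energy, the SMD (solvation model based on density) continuum model of toluene in place of the gas phase moves the barrier, counted from the separated molecules, by 0.7 kcal/mol: the two values count as about the same.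

That leaves the far end of the path, at the ring product. The path has a reaction energy of -32.7 kcal/mol between the minima at the two ends of the path, in electronic energy at B3LYP-D3(BJ)/def2-SVP in the gas phase. The step has a reaction energy of -36.5 kcal/mol between the minima at the two ends of the path, in electronic energy at ωB97M-V/def2-TZVP//B3LYP-D3(BJ)/def2-SVP in the gas phase.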